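Note to self, one reaction to work through: `C[Si](C)(C)[C:9]#[CH:6].C[S:7][OH:8]>>C[Si](C)(C)[C:9](=[CH2:6])[S@:7](C)=[O:8]`.

Bonds to make and break: C6-H8 and C9-S7 form and O8-H8 breaks, with H8 passing from O8 over to C6 and S7 landing on C9. The first molecule is a terminal alkyne, trimethylsilylacetylene. C6 is the terminal carbon and carries a hydrogen of its own. C9 is the inner carbon, and the silicon of the trimethylsilyl group is bonded directly to it, with three methyl groups on that silicon. The second molecule is methanesulfenic acid. Its sulfur, S7, carries a methyl group and a single bond to O8, and O8 carries H8. New in the product, a vinyl sulfoxide: C6 is a methylene end, with the former H8 as its second hydrogen; C6-C9 is a double bond where the alkyne had its triple bond; C9 bears S7 beside the silicon; S7 has O8 doubly bonded to it.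

We have computed 38 reactions of this reaction's class ourselves and counted them into a card (a summary in numbers, counted over reactions of one class); as drawn, each of them is a syn addition of a sulfenic acid to an alkyne over five centres, giving the vinyl sulfoxide; these reactions all pair ethyne or a terminal alkyne with methanesulfenic acid or another sulfenic acid; their size: 5 to 9 non-hydrogen atoms in all. From member to member of the card the group on the triple bond and the group on the sulfur of a sulfenic acid change. Measured from the separated molecules, every barrier here is an electronic energy at ωB97M-V/def2-TZVP//B3LYP-D3(BJ)/def2-SVP in the gas phase. 13.2 kcal/mol is the card's median barrier, and 8.6 kcal/mol to 15.7 kcal/mol holds eight of ten of its barriers. Tried on its own members, each left out in turn, the median of the others misses the calculated barrier by 1.9 kcal/mol on the mean; 61% of these estimates lie within two kcal/mol. Without this reaction in the count the card's median, its estimate, is 13.1 kcal/mol. This reaction's calculated barrier is 14.6 kcal/mol. This barrier lies inside the span in which eight of ten of the card's barriers lie. At 1.5 kcal/mol too low, the estimate's miss is smaller than the card's mean error of 1.9 kcal/mol. At the saddle point, the card has C6-H8 between 1.43 Å and 1.59 Å in eight of ten reactions and estimates 1.46 Å; calculated: 1.37 Å; the card has C9-S7 between 2.32 Å and 2.42 Å in eight of ten reactions and estimates 2.38 Å; calculated: 2.47 Å; the card has O8-H8 between 1.08 Å and 1.17 Å in eight of ten reactions and estimates 1.15 Å; calculated: 1.22 Å.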